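Which groups sit on or next to the atoms that react? In `C[c:6]1[cH:8]o[c:1](O)[cH:2]1>>C[C:6]1=[CH:2][C:1]2(O)O[CH:8]21` the reactant is a furan ring with a hydroxyl group on C1, which is bonded to the ring oxygen. C2, next to C1, carries one hydrogen. C6, next to C2, carries a methyl group. C8 carries one hydrogen and is bonded to C6 and to the ring oxygen, which therefore stands between C1 and C8. The steps of its class are taken from two public data sets and computed anew: those in which the same pattern of bonds between the same elements forms, breaks and changes in order.

What is bonded to what in the reactant? As drawn, the five-membered ring has two double bonds, C1-C2 and C6-C8, and the single bond C6-C2 links them.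

Which bonds change? One bond forms: C1-C8, across the ring, between the two carbons that flank the ring oxygen. C1-C2 drops to a single bond, C6-C8 drops to a single bond, and C6-C2 rises to a double bond. No bond breaks as drawn.

Does anything enter or leave? One molecule goes in and one comes out, with the same atoms. Every hydrogen stays on the atom that carries it, and the methyl and hydroxyl groups stay where they are.

What is new in the product, `C[C:6]1=[CH:2][C:1]2(O)O[CH:8]12`? The new bond C1-C8 closes a four-membered carbon ring of C1, C2, C6 and C8, and also a three-membered ring of C1, C8 and the oxygen; the two rings share C1-C8. C1 is now a saturated carbon bearing the hydroxyl group, and C8 a saturated carbon bearing its hydrogen. C2 and C6 are the two ends of the double bond, with the hydrogen on C2 and the methyl group on C6.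

Electronic energies in the gas phase, barriers from the minimum at the reactant end of the path; both levels on geometries from B3LYP-D3(BJ)/def2-SVP. This step's barrier reads 90.4 kcal/mol at M06-2X/def2-TZVP and 89.0 kcal/mol at ωB97M-V/def2-TZVP, a move by -1.4 kcal/mol. Among the 59 steps of its class computed alike the median move is -1.2 kcal/mol; between -2.1 kcal/mol and -0.6 kcal/mol lie eight of ten: this step lies inside that span. The barrier at M06-2X/def2-TZVP with the class's median added came within 0.9 kcal/mol of the barrier at ωB97M-V/def2-TZVP in eight of ten or more of these steps: allow for as much on a next step of the class. This step's own sum, 89.2 kcal/mol, misses its barrier at ωB97M-V/def2-TZVP by 0.2 kcal/mol: within the allowance; without the median added the miss is 1.4 kcal/mol; this step is one of the 59 steps counted.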